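Student: If I quote a barrier for this ring closure, how much does the number depend on the level it was obtained at?

Tutor: Let us begin with the molecule itself, `C[C:2](/[C:5](O)=[CH:7]\N)=[C:8](/C)N`. It is a chain of four carbons, C8, C2, C5 and C7, drawn with double bonds C2-C8 and C5-C7 and a single bond C5-C2 between them. Look at what each carbon carries. C8, at one end, bears a methyl group and an amino group. C2 bears a methyl group. C5 bears a hydroxyl group. C7, at the other end, bears an amino group and one hydrogen. Every carbon that takes part has a substituent on it.

The product is `C[C:2]1=[C:5](O)[CH:7](N)[C:8]1(C)N`, a four-membered carbocycle. Comparing the two drawings tells you what has to happen. C8-C7 forms, joining the two ends of the chain. C2-C8 drops to a single bond. C5-C7 drops to a single bond as well. C5-C2 rises to a double bond. One bond is made, none is broken, and three change their order. At the saddle point the reacting atoms form a ring of four atoms.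

Now your question splits into several. How high is the climb to that saddle point? How does the cyclobutene stand in energy against the open chain? And what does each further level say when it is given the same structures? A convention comes in at this point: unless something else is named, an energy here is an electronic energy at B3LYP-D3(BJ)/def2-SVP in the gas phase, and a barrier is counted from the minimum at the reactant end of the path. The saddle point and the minima on both sides were optimised at B3LYP-D3(BJ)/def2-SVP, and every other level is a single point on those structures.

For the climb, the optimisation itself yields a barrier in electronic energy above the minimum at the reactant end of the path at B3LYP-D3(BJ)/def2-SVP in the gas phase that comes to 39.4 kcal/mol. Across the step it yields an 11.4 kcal/mol reaction energy in electronic energy between the minima at the two ends of the path at B3LYP-D3(BJ)/def2-SVP in the gas phase.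

Take next the level that differs by name only in its dispersion term. There, in electronic energy in the gas phase, the change from B3LYP-D3(BJ)/def2-SVP to B3LYP/def2-SVP//B3LYP-D3(BJ)/def2-SVP moves the barrier, counted from the minimum at the reactant end of the path, by 0.4 kcal/mol, which counts as about the same. For ring against chain this level has an 11.0 kcal/mol reaction energy in electronic energy between the minima at the two ends of the path at B3LYP/def2-SVP//B3LYP-D3(BJ)/def2-SVP in the gas phase.

Then come the two levels with the other basis set. For the one, in electronic energy in the gas phase, the change from B3LYP-D3(BJ)/def2-SVP to M06-2X/def2-TZVP//B3LYP-D3(BJ)/def2-SVP raises the barrier, counted from the minimum at the reactant end of the path, by 3.7 kcal/mol. Its value for the whole step is a 9.8 kcal/mol reaction energy in electronic energy between the minima at the two ends of the path at M06-2X/def2-TZVP//B3LYP-D3(BJ)/def2-SVP in the gas phase. For the other, in electronic energy in the gas phase, the change from B3LYP-D3(BJ)/def2-SVP to ωB97M-V/def2-TZVP//B3LYP-D3(BJ)/def2-SVP raises the barrier, counted from the minimum at the reactant end of the path, by 2.3 kcal/mol. Between the two minima it finds a 7.2 kcal/mol reaction energy in electronic energy between the minima at the two ends of the path at ωB97M-V/def2-TZVP//B3LYP-D3(BJ)/def2-SVP in the gas phase.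

When you write the barrier down, write its level beside it. Side by side for this one saddle point: keeping the structures of the saddle point and of the minima on both sides as B3LYP-D3(BJ)/def2-SVP gave them, the barrier in electronic energy above the minimum at the reactant end of the path in the gas phase is 39.4 kcal/mol at B3LYP-D3(BJ)/def2-SVP, 39.8 kcal/mol at B3LYP/def2-SVP, 43.1 kcal/mol at M06-2X/def2-TZVP and 41.7 kcal/mol at ωB97M-V/def2-TZVP.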